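`O=[c:4]1[o:6][c:3](-c2ccccc2)[n:9][n:8]1C(F)(F)F`

From the drawing alone: C3 carries a phenyl group, N8 carries a trifluoromethyl group, and C4 carries an exocyclic oxygen on a carbonyl double bond. The step as drawn is `O=[c:4]1[o:6][c:3](-c2ccccc2)[n:9][n:8]1C(F)(F)F>>O=[C:4]=[O:6].FC(F)(F)[N-:8][N+:9]#[C:3]c1ccccc1`. The step drawn here, read from left to right, is a loss of carbon dioxide from a 1,3,4-oxadiazol-2(3H)-one to a nitrile imine. The reactant `O=[c:4]1[o:6][c:3](-c2ccccc2)[n:9][n:8]1C(F)(F)F` is a neutral five-membered ring. Going round it: C4 is bonded to O6, O6 to C3, C3 to N9, N9 to N8, and N8 back to C4. N9 has just its two ring neighbours, and O6 sits between the two ring carbons, C3 and C4. Two bonds break, C3-O6 and N8-C4, and both are ring bonds. The ring opens into two molecules. One is `O=[C:4]=[O:6]`, built from C4, O6 and the carbonyl oxygen: C4 has just these two oxygen neighbours, and C4-O6 rises to a double bond. The other is `FC(F)(F)[N-:8][N+:9]#[C:3]c1ccccc1`, an open chain of C3, N9 and N8. In it, C3 has two neighbours, the phenyl ring carbon and N9, and C3-N9 is drawn as a triple bond. N9 carries a formal positive charge and N8 a formal negative charge, and the two cancel within this molecule. The barriers told here are electronic energies, all at B3LYP-D3(BJ)/def2-SVP; as its zero a barrier has the reactant at its lowest located minimum; every structure stays as optimised in the gas phase; a solvent model changes the energy alone. From the gas phase to a conductor-like polarizable continuum model of acetonitrile this step's barrier goes from 49.6 kcal/mol to 46.4 kcal/mol, and the shift is -3.2 kcal/mol. With 111 steps of this class counted, the shift of the barrier has -4.0 kcal/mol as its median and -5.4 kcal/mol to -2.7 kcal/mol as the span of eight in ten; this step belongs to those counted and lies within that span. For a further step that belongs to this class, its barrier in the gas phase less 4.0 kcal/mol stands for the one in the conductor-like model of acetonitrile; the margin that goes with the estimate is 1.4 kcal/mol, the farthest that the span runs from its median; the margin speaks of the shift alone and leaves open whether the continuum model is right. For the step at hand, 49.6 kcal/mol less 4.0 kcal/mol gives 45.6 kcal/mol; the barrier computed in the conductor-like model of acetonitrile is 46.4 kcal/mol; the two lie 0.8 kcal/mol apart, inside the margin; had nothing been taken off, 3.2 kcal/mol would lie between the two.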